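Bonds to make and break in `FC(F)(F)[C:8]([CH:9]=[C:4]=[O:6])=[O:2].Fc1ccc([C:10]#[CH:5])cc1>>Fc1ccc(-[c:10]2[o:2][c:8](C(F)(F)F)[cH:9][c:4](=[O:6])[cH:5]2)cc1`: O2-C10 and C4-C5 form, and no bond breaks. The rest of the change is in bond orders. O2-C8 drops to a single bond, C9-C4 drops to a single bond, C8-C9 gains double-bond character, and C10-C5, a triple bond in the alkyne, stands as a double bond in the product. O6-C4 is drawn double on both sides.

Note to self, who is who. One reactant, `[O:6]=[C:4]=[CH:9][C:8](=[O:2])C(F)(F)F`, is a ketene carrying a trifluoroacetyl group: C4 is the central ketene carbon, double-bonded to O6 and to C9; C9 bears one hydrogen and links to the ketone carbon C8; C8 holds O2 and the trifluoromethyl group. Reading along the chain gives four atoms in a row: O2, C8, C9, C4. The other reactant, `[CH:5]#[C:10]c1ccc(F)cc1`, is a terminal alkyne: C5 bears the hydrogen and C10 bears the para-fluorophenyl ring.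

The two ends of that chain take the two alkyne carbons: O2 goes to the aryl-bearing C10, and C4 goes to the hydrogen-bearing C5. So the four atoms of the chain and the two of the alkyne close one six-membered ring, O2, C8, C9, C4, C5, C10, in `[O:6]=[c:4]1[cH:5][c:10](-c2ccc(F)cc2)[o:2][c:8](C(F)(F)F)[cH:9]1`. Around that ring as drawn, O2 is the ring oxygen between C8 and C10, and C4 carries O6 as the ring carbonyl. The trifluoromethyl group ends up on C8 and the aryl ring on C10, one on each side of O2. C9 and C5 each keep their one hydrogen, and each lies between a substituted carbon and C4. So nothing leaves and no hydrogen moves: every atom of both reactants is in the product.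

The question left is how high the saddle point on this path stands.

Each number in a solvent rests on single points at the gas-phase geometries, in electronic energy at B3LYP-D3(BJ)/def2-SVP, and is set against the gas phase; the barrier is counted from the complex of the two partners; up to 0.5 kcal/mol counts as about the same. For this step the calculation finds a barrier of 13.4 kcal/mol in the gas phase. In the conductor-like model acetonitrile lowers the barrier by 1.0 kcal/mol and toluene lowers it by 0.6 kcal/mol. In SMD acetonitrile lowers the barrier by 1.7 kcal/mol and toluene lowers it by 1.8 kcal/mol. For toluene SMD leaves the barrier 1.2 kcal/mol below the conductor-like model's, the larger of the two gaps between the models. Charges are IAO charges. The labelled atoms are the ketone oxygen O2 and its carbon C8, the ketene carbons C9 and C4 with the ketene oxygen O6, and the alkyne carbons C10 and C5; at them O2-C10 and C4-C5 form, C8-C9 gains double-bond character, O2-C8 and C9-C4 drop to single bonds, and C10-C5 goes from triple to double as drawn. At the transition state the labelled atoms bear about as much charge, signs aside, as at the reactant end of the path. In every 100 steps computed alike whose labelled atoms bear about as much charge, signs aside, at the transition state, acetonitrile in the conductor-like model lowers the barrier in 46, raises it in 18 and leaves it about the same in 36: this step belongs to the 46 with the lower barrier; in SMD acetonitrile lowers this step's barrier.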